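`C[C:6](C#N)=[N+:4]=[N-:3].CN(c1ccccc1)[C:2]#[N:1]`

What does exchanging the phenyl group on the amine nitrogen for an ethyl group do to this ring closure? The ring in which the bonds change has five atoms: C6, N4 and N3 of `C[C:6](C#N)=[N+:4]=[N-:3]`, and C2 and N1 of `CN(c1ccccc1)[C:2]#[N:1]`. In the ethyl member the second reactant is `CCN(C)[C:2]#[N:1]`. Two bonds form, C6-C2 and N3-N1, and the phenyl member ends as `CN([C:2]1=[N:1][N:3]=[N:4][C@:6]1(C)C#N)c1ccccc1`. In the same step C6-N4 drops to a single bond, and C2-N1, drawn triple in the reactant, is drawn double in the product.

The amine nitrogen is bonded to C2, where the new bond C6-C2 closes. Both members share the methyl group on that nitrogen, and both share C6 with its methyl and cyano groups. The changed group is bonded to the amine nitrogen and to no atom of the ring.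

How high is the barrier in each member? How far has each new bond come at the transition state, what charge sits on the reacting atoms, and where does each member end?

For the barrier, the level is ωB97M-V/def2-TZVP//B3LYP-D3(BJ)/def2-SVP in the gas phase, the energies are given in electronic energy and a barrier is counted from the separated molecules, unless something else is named. Going from the ethyl member to the phenyl member raises the barrier in electronic energy above the separated molecules at ωB97M-V/def2-TZVP//B3LYP-D3(BJ)/def2-SVP in the gas phase by 3.2 kcal/mol, from 23.1 kcal/mol to 26.3 kcal/mol.

Now the two transition states. The bond orders are of Wiberg's kind, in the IAO basis and the charges are IAO charges, at B3LYP-D3(BJ)/def2-SVP. The new bond at C2 is the one to ask about, and then N3-N1 across the ring, with the charges on the atoms of these bonds beside them. In the calculation, the transition state is early in both members. The two members are about the same in the share of its change in bond order that C6-C2 has made, the share of its change in bond order that N3-N1 has made, the charge on C6, the charge on N3 and the charge on C2, all at the transition state.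

One reacting atom remains: N1, bonded to C2 in both reactants. Here the charge on N1 at the transition state of the ethyl member, -0.36 e, is more negative than that at the transition state of the phenyl member, -0.32 e.

The step ends in the five-membered ring of the product. At that end, the reaction energy in electronic energy between the separate, relaxed molecules of the two sides at ωB97M-V/def2-TZVP//B3LYP-D3(BJ)/def2-SVP in the gas phase for the ethyl member, -22.6 kcal/mol, is lower than that for the phenyl member, -19.9 kcal/mol.

A second computed pair of barriers stands beside the first: the barrier in electronic energy above the separated molecules at B3LYP-D3(BJ)/def2-SVP in the gas phase for the phenyl member, 23.2 kcal/mol, is higher than that for the ethyl member, 20.2 kcal/mol.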